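The case under discussion is drawn as `Br/[CH:3]=[CH:4]/[CH:6]=[CH2:2].Fc1cccc(C[CH:5]=[O:8])c1>>Fc1cccc(C[C@@H:5]2[CH2:2][CH:6]=[CH:4][C@H:3](Br)[O:8]2)c1`. Bromine sits on C3, at one end of the diene, and C2 at the other end is a methylene end. The aldehyde carbon C5 carries a methylene group, which links it to a benzene ring bearing a fluorine, and O8 is the carbonyl oxygen. In the drawn product, a six-membered ring, C2-C5 and C3-O8 are new bonds. C6-C4 rises to a double bond, while C2-C6, C4-C3 and C5-O8 each drop to a single bond.

The step drawn here, read from left to right, is a hetero-Diels-Alder reaction of a diene with a heterodienophile.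

The forecaster reasoned that a carbonyl oxygen is a poor partner for a diene. The forecaster thought the aldehyde unactivated with no acid or metal present. The bromine on C3 would do little to lower the barrier. The forecaster argued that trading two pi bonds for two sigma bonds should leave the product clearly below the reactants. It reasoned that the strong carbonyl pi bond should make the gain somewhat smaller than in an all-carbon cycloaddition.

The setting, unless another is named: electronic energy, ωB97M-V/def2-TZVP//B3LYP-D3(BJ)/def2-SVP, the gas phase, with a barrier measured from the separated molecules. The transition state is endo, with the reacting atoms in a ring of six atoms. This saddle point carries a 22.8 kcal/mol barrier at ωB97M-V/def2-TZVP//B3LYP-D3(BJ)/def2-SVP in the gas phase, in electronic energy, above the separated molecules. As for the height of this saddle point, the blind forecast of 28.0 kcal/mol for the barrier in electronic energy above the separated molecules at ωB97M-V/def2-TZVP//B3LYP-D3(BJ)/def2-SVP in the gas phase lies 5.2 kcal/mol over the calculated value.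

Zero-point energy is the vibrational energy that a molecule keeps even at absolute zero. With this term the calculation has a 25.2 kcal/mol barrier at ωB97M-V/def2-TZVP//B3LYP-D3(BJ)/def2-SVP in the gas phase, in electronic energy with zero-point energy, above the separated molecules. The next kind of energy brings a 24.0 kcal/mol barrier at ωB97M-V/def2-TZVP//B3LYP-D3(BJ)/def2-SVP in the gas phase, in enthalpy, above the separated molecules. Free energy then comes to a 40.0 kcal/mol barrier at ωB97M-V/def2-TZVP//B3LYP-D3(BJ)/def2-SVP in the gas phase, in free energy (harmonic, 1 atm), above the separated molecules. The treatment of low modes yields a 40.4 kcal/mol barrier at ωB97M-V/def2-TZVP//B3LYP-D3(BJ)/def2-SVP in the gas phase, in free energy (low modes after Grimme, 1 atm), above the separated molecules. A change of standard state yields a 38.2 kcal/mol barrier at ωB97M-V/def2-TZVP//B3LYP-D3(BJ)/def2-SVP in the gas phase, in free energy (harmonic, 1 M), above the separated molecules. With both changes the calculation arrives at a 38.5 kcal/mol barrier at ωB97M-V/def2-TZVP//B3LYP-D3(BJ)/def2-SVP in the gas phase, in free energy (low modes after Grimme, 1 M), above the separated molecules.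

So far each count has begun at the separated molecules. The two partners also form a complex, a minimum of its own at the reactant end of the path. Counting from there, the calculation has a 27.4 kcal/mol barrier at ωB97M-V/def2-TZVP//B3LYP-D3(BJ)/def2-SVP in the gas phase, in electronic energy, above the complex of the two partners. Zero-point energy brings a 29.0 kcal/mol barrier at ωB97M-V/def2-TZVP//B3LYP-D3(BJ)/def2-SVP in the gas phase, in electronic energy with zero-point energy, above the complex of the two partners. Enthalpy brings a 27.3 kcal/mol barrier at ωB97M-V/def2-TZVP//B3LYP-D3(BJ)/def2-SVP in the gas phase, in enthalpy, above the complex of the two partners. Free energy brings a 32.3 kcal/mol barrier at ωB97M-V/def2-TZVP//B3LYP-D3(BJ)/def2-SVP in the gas phase, in free energy (harmonic, 1 atm), above the complex of the two partners. The treatment of low modes brings a 31.2 kcal/mol barrier at ωB97M-V/def2-TZVP//B3LYP-D3(BJ)/def2-SVP in the gas phase, in free energy (low modes after Grimme, 1 atm), above the complex of the two partners.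

The step ends at the ring. The geometry level has a reaction energy of -22.4 kcal/mol at B3LYP-D3(BJ)/def2-SVP in the gas phase, in electronic energy, between the minima at the two ends of the path. The path has a reaction energy of -23.0 kcal/mol at ωB97M-V/def2-TZVP//B3LYP-D3(BJ)/def2-SVP in the gas phase, in electronic energy, between the minima at the two ends of the path. The two sides have a reaction energy of -31.9 kcal/mol at ωB97M-V/def2-TZVP//B3LYP-D3(BJ)/def2-SVP in the gas phase, in electronic energy, between the separate, relaxed molecules of the two sides. The blind forecast of -21.0 kcal/mol for the reaction energy in electronic energy between the separate, relaxed molecules of the two sides at ωB97M-V/def2-TZVP//B3LYP-D3(BJ)/def2-SVP in the gas phase lies 10.9 kcal/mol over the calculated value.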